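The forecaster could see the structures, the bonds that change, the level of theory, the medium and what was asked; it could see no number of the calculation. The step in front of it was `Cc1ccc(C[S:5]C)cc1.N#C[CH2:4][Br:9]>>Cc1ccc(C[S@@+:5](C)[CH2:4]C#N)cc1.[Br-:9]`.

The step drawn here, read from left to right, is a bimolecular alkylation of a sulfide by an alkyl halide to a sulfonium salt.

Partner A is `C[S:5]Cc1ccc(C)cc1`, which bears S5, and partner B is `N#C[CH2:4][Br:9]`, which bears C4 and Br9. Read from the drawing, S5 carries a methyl group and a methylene group attached to a ring, and C4 carries the cyano group and Br9. S5-C4 forms and C4-Br9 breaks. The product side shows a positive charge on S5 and a bromide ion.

What could be reasoned about the height of the pass? The forecaster reasoned that the soft, polarizable sulfur should be well matched to a soft carbon electrophile. It thought the cyano group next to C4 should lower the energy of the antibonding orbital at carbon. It reasoned that bromide should be an excellent leaving group. The forecaster concluded that both features should bring the barrier down against an unactivated alkyl halide. It guessed one figure for the barrier above the complex of the two partners.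

What could be reasoned about the shape of the transition state? The forecaster pictured a fairly symmetric arrangement around C4. It expected roughly equal stretching of the breaking bond and compression of the forming bond. It guessed one length for each of the two bonds. It concluded that the transition state would be central.

How many stages does the path have? Along the path the bonds change in one stage, and the transition state carries a single imaginary frequency of 412i cm-1. Of the stretching of the two forming and breaking bonds in the imaginary mode, S5-C4 makes up 52%.

How long is the new bond at the saddle point? The calculation has S5-C4 measuring 1.83 Å at the product end of the path and S5-C4 measuring 2.47 Å at the transition state. The forecast of 2.40 Å for S5-C4 is 0.07 Å shorter than the calculated value and counts as a hit.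

The bond to bromine is the next question. The optimised structures have C4-Br9 measuring 1.98 Å at the reactant end of the path and C4-Br9 measuring 2.51 Å at the transition state. The forecast of 2.42 Å for C4-Br9 is 0.09 Å shorter than the calculated value and counts as a hit.

How far have the two bonds come in electronic terms? By bond order is meant the Wiberg bond order in the IAO basis, by charge the IAO charge. The computed structure shows S5-C4 with a bond order of 0.39 at the transition state and C4-Br9 with a bond order of 0.44. S5-C4 has covered 40% of the way to its product bond order, and C4-Br9 has covered 55% of the way to its product bond order. On average the two forming and breaking bonds stand at 48% of their change in bond order, and the calculation reports a synchronicity of 0.84 at the transition state. The blind forecast that the transition state would be central holds: the transition state is central.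

Where has the charge gone by then? Partner A has given up 0.42 e of charge at the transition state, and partner B has taken up 0.42 e of charge at the transition state. The sulfur atom goes from 0.05 e on S5 at the reactant end of the path to 0.33 e on S5 at the transition state. The bromine atom goes from -0.05 e on Br9 at the reactant end of the path to -0.55 e on Br9 at the transition state.

Which pair of frontier orbitals stands closer? Here energies enter the account. What follows is electronic energy at B3LYP-D3(BJ)/ma-def2-SVP (with p functions on hydrogen) in a conductor-like polarizable continuum model of acetonitrile wherever nothing else is named, with each barrier counted from the complex of the two partners; the geometries were optimised in that medium too. Partner A offers the HOMO of partner A at -6.2 eV, and partner B offers the LUMO of partner B at -1.8 eV. The gap from the HOMO of partner B to the LUMO of partner A, 7.6 eV, is larger than the gap from the HOMO of partner A to the LUMO of partner B, 4.4 eV.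

What does the shape of the transition state cost each partner? The electronic distortion energy of partner A at B3LYP-D3(BJ)/ma-def2-SVP (with p functions on hydrogen) in a conductor-like polarizable continuum model of acetonitrile, 0.4 kcal/mol, is smaller than that of partner B, 24.9 kcal/mol. Against that cost stands an electronic interaction energy of -16.1 kcal/mol between the two distorted partners at the transition state at B3LYP-D3(BJ)/ma-def2-SVP (with p functions on hydrogen) in a conductor-like polarizable continuum model of acetonitrile.

What separates the two ends of the path? The calculation arrives at a reaction energy in electronic energy between the minima at the two ends of the path at B3LYP-D3(BJ)/ma-def2-SVP (with p functions on hydrogen) in a conductor-like polarizable continuum model of acetonitrile that comes to -8.4 kcal/mol.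

How high, then, is the pass itself? The computed answer is a barrier of 13.2 kcal/mol in electronic energy above the complex of the two partners at B3LYP-D3(BJ)/ma-def2-SVP (with p functions on hydrogen) in a conductor-like polarizable continuum model of acetonitrile. The blind forecast of 17.0 kcal/mol for the barrier in electronic energy above the complex of the two partners at B3LYP-D3(BJ)/ma-def2-SVP (with p functions on hydrogen) in a conductor-like polarizable continuum model of acetonitrile lies 3.8 kcal/mol over the calculated value. B3LYP-D3(BJ)/ma-def2-SVP puts this step's barrier too low: on the same geometries ωB97M-V/def2-TZVP gives 21.6 kcal/mol.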